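How high is the barrier for `Clc1ccccc1[N:2]=[N+:7]=[N-:8].c1cc([C:1]#[CH:9])co1>>Clc1ccccc1-[n:2]1[n:7][n:8][c:1](-c2ccoc2)[cH:9]1`, and how much does that number depend on the level of theory?

Let us begin with the bonds. Two have to be made, N2-C9 and N8-C1. Nothing drawn on the left breaks: the atoms of C9-C1 and of N7-N8 stay joined, and both links end up in the product's ring. That product has a five-membered ring of N2, N7, N8, C1 and C9, with the chlorinated benzene ring on N2 and the oxygen-containing ring on C1. The step drawn here, read from left to right, is a 1,3-dipolar cycloaddition of an azide to an alkyne.

The saddle point and the minima on both sides were optimised at B3LYP-D3(BJ)/def2-SVP. Every other level you will meet here is a single point on those structures. So there are two questions to ask. What does going to each other level do to the barrier? And what barrier does each level then give?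

Unless the sentence names something else, read every energy as electronic energy at B3LYP-D3(BJ)/def2-SVP in the gas phase and every barrier as measured from the separated molecules.

Let us take the levels one functional at a time, shifts before barriers. For the opening level of the series, set against B3LYP-D3(BJ)/def2-SVP, PBE0-D3(BJ)/def2-SVP//B3LYP-D3(BJ)/def2-SVP moves the barrier, counted from the separated molecules, by 0.1 kcal/mol: the two values count as about the same; both barriers are in electronic energy in the gas phase. The next two levels share a functional and differ in basis set. With the one, set against B3LYP-D3(BJ)/def2-SVP, M06-2X/6-311+G(d,p)//B3LYP-D3(BJ)/def2-SVP raises the barrier, counted from the separated molecules, by 5.3 kcal/mol; both barriers are in electronic energy in the gas phase. With the other, set against B3LYP-D3(BJ)/def2-SVP, M06-2X/def2-TZVP//B3LYP-D3(BJ)/def2-SVP raises the barrier, counted from the separated molecules, by 7.9 kcal/mol; both barriers are in electronic energy in the gas phase. Two levels remain. Here the one step gives this: set against B3LYP-D3(BJ)/def2-SVP, ωB97X-D/6-311+G(d,p)//B3LYP-D3(BJ)/def2-SVP raises the barrier, counted from the separated molecules, by 5.2 kcal/mol; both barriers are in electronic energy in the gas phase. For the final level, set against B3LYP-D3(BJ)/def2-SVP, ωB97M-V/def2-TZVP//B3LYP-D3(BJ)/def2-SVP raises the barrier, counted from the separated molecules, by 5.0 kcal/mol; both barriers are in electronic energy in the gas phase.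

Now for the barriers, in that same order. All the shifts start from a 13.0 kcal/mol barrier in electronic energy above the separated molecules at B3LYP-D3(BJ)/def2-SVP in the gas phase. The series opens with a 12.9 kcal/mol barrier in electronic energy above the separated molecules at PBE0-D3(BJ)/def2-SVP//B3LYP-D3(BJ)/def2-SVP in the gas phase. The pair with the shared functional begins with an 18.3 kcal/mol barrier in electronic energy above the separated molecules at M06-2X/6-311+G(d,p)//B3LYP-D3(BJ)/def2-SVP in the gas phase. Its partner is a 20.9 kcal/mol barrier in electronic energy above the separated molecules at M06-2X/def2-TZVP//B3LYP-D3(BJ)/def2-SVP in the gas phase. The calculation then gives an 18.2 kcal/mol barrier in electronic energy above the separated molecules at ωB97X-D/6-311+G(d,p)//B3LYP-D3(BJ)/def2-SVP in the gas phase. The series closes with an 18.0 kcal/mol barrier in electronic energy above the separated molecules at ωB97M-V/def2-TZVP//B3LYP-D3(BJ)/def2-SVP in the gas phase.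

And what about the two ends of the path, reactants and product? The geometry's own level has a reaction energy that comes to -71.7 kcal/mol in electronic energy between the separate, relaxed molecules of the two sides at B3LYP-D3(BJ)/def2-SVP in the gas phase. In the same order as before, the list opens with a reaction energy that comes to -80.8 kcal/mol in electronic energy between the separate, relaxed molecules of the two sides at PBE0-D3(BJ)/def2-SVP//B3LYP-D3(BJ)/def2-SVP in the gas phase. Next stands a reaction energy that comes to -72.0 kcal/mol in electronic energy between the separate, relaxed molecules of the two sides at M06-2X/6-311+G(d,p)//B3LYP-D3(BJ)/def2-SVP in the gas phase. Its partner is a reaction energy that comes to -69.4 kcal/mol in electronic energy between the separate, relaxed molecules of the two sides at M06-2X/def2-TZVP//B3LYP-D3(BJ)/def2-SVP in the gas phase. Then comes a reaction energy that comes to -74.0 kcal/mol in electronic energy between the separate, relaxed molecules of the two sides at ωB97X-D/6-311+G(d,p)//B3LYP-D3(BJ)/def2-SVP in the gas phase. The list closes with a reaction energy that comes to -73.5 kcal/mol in electronic energy between the separate, relaxed molecules of the two sides at ωB97M-V/def2-TZVP//B3LYP-D3(BJ)/def2-SVP in the gas phase.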